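In `C[C:7]#[N+:9][S-:3].C[C:2](C)=[CH:5]c1ccoc1>>C[C:7]1=[N:9][S:3][C:2](C)(C)[C@H:5]1c1ccoc1` two bonds have to be made, C7-C5 and S3-C2, and no bond is lost outright. C7-N9 drops to a double bond and C5-C2 drops to a single bond. C7 carries one methyl group, C2 carries two, and C5 carries the furan ring and one hydrogen. The new bonds join the ends of the chain C7, N9, S3 to the two alkene carbons, so the product `C[C:7]1=[N:9][S:3][C:2](C)(C)[C@H:5]1c1ccoc1` holds a five-membered ring of C7, N9, S3, C2 and C5. As drawn, from left to right, this step is a 1,3-dipolar cycloaddition of a nitrile sulfide to an alkene.

The saddle point of this step and the minima on both sides were optimised at B3LYP-D3(BJ)/def2-SVP in the gas phase. Every other level here is a single point on those structures. That leaves questions open. How high does the saddle point stand above the two separated molecules? What becomes of that height when the structures stay as they are and only the level changes? In which direction does each single point shift the barrier, and by how much? To fix the terms, unless something else is named, an energy here is an electronic energy at B3LYP-D3(BJ)/def2-SVP in the gas phase, and a barrier is counted from the separated molecules.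

The shifts come one functional name at a time, beginning with the name that the geometry's level also carries. Set against B3LYP-D3(BJ)/def2-SVP, B3LYP/6-31G(d)//B3LYP-D3(BJ)/def2-SVP raises the barrier, counted from the separated molecules, by 11.6 kcal/mol, both in electronic energy in the gas phase. For the second name, set against B3LYP-D3(BJ)/def2-SVP, ωB97M-V/def2-TZVP//B3LYP-D3(BJ)/def2-SVP raises the barrier, counted from the separated molecules, by 4.2 kcal/mol, both in electronic energy in the gas phase.

The barriers themselves come level by level in the sequence of the shifts, headed by the geometry's own level; keeping the structures of the saddle point and of the minima on both sides as B3LYP-D3(BJ)/def2-SVP gave them, the barrier in electronic energy above the separated molecules in the gas phase is 6.6 kcal/mol at B3LYP-D3(BJ)/def2-SVP, 18.2 kcal/mol at B3LYP/6-31G(d) and 10.8 kcal/mol at ωB97M-V/def2-TZVP.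

The other quantity of this step is the energy difference between its two sides, taken on the same structures. The calculation assigns the step a -41.0 kcal/mol reaction energy in electronic energy between the separate, relaxed molecules of the two sides at B3LYP-D3(BJ)/def2-SVP in the gas phase. The first single point gives the step a -29.5 kcal/mol reaction energy in electronic energy between the separate, relaxed molecules of the two sides at B3LYP/6-31G(d)//B3LYP-D3(BJ)/def2-SVP in the gas phase. The second single point gives it a -49.3 kcal/mol reaction energy in electronic energy between the separate, relaxed molecules of the two sides at ωB97M-V/def2-TZVP//B3LYP-D3(BJ)/def2-SVP in the gas phase.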